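`CC(=O)[C:2]1=[C:1](C)[CH2:8][S@@:6](=O)[O:5][CH2:4]1`

The bonds to break are C8-S6 and C4-O5, in the reaction to be tested: `CC(=O)[C:2]1=[C:1](C)[CH2:8][S@@:6](=O)[O:5][CH2:4]1>>CC(=O)[C:2]([C:1](C)=[CH2:8])=[CH2:4].O=[S:6]=[O:5]`. Take the drawing atom by atom and trust only what can be counted. On the left the ring runs C2, C1, C8, S6, O5, C4 and back to C2, six atoms in all. C2 carries the acetyl group, C1 a methyl group, and S6 an oxygen outside the ring. C8 is a methylene carbon between C1 and S6; C4 is a methylene carbon between C2 and O5. On the right the ring is gone and two molecules stand in its place, `[CH2:8]=[C:1](C)[C:2](=[CH2:4])C(C)=O` and `O=[S:6]=[O:5]`. S6 leaves with O5 and the outer oxygen; C8 and C4 remain as the two methylene ends of the diene. What has to be made stands among atoms already joined: C8-C1 rises to a double bond, C2-C4 rises to a double bond, O5-S6 rises to a double bond, and C1-C2 drops to a single bond. The step drawn here, read from left to right, is a retro-hetero-Diels-Alder loss of sulfur dioxide from a sultine to a diene.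

Any number has to have its terms pinned down. Unless the sentence names something else, read every energy as electronic energy at B3LYP-D3(BJ)/def2-SVP in the gas phase and every barrier as measured from the minimum at the reactant end of the path. This step's numbers are for its exo transition state, which lies above the endo one. In the same spirit, by bond order is meant the Wiberg bond order in the IAO basis, by charge the IAO charge.

How far apart are C8 and S6 at the outset, and C4 and O5? 1% into the stretch of the path in which the bonds change, the electronic energy at B3LYP-D3(BJ)/def2-SVP in the gas phase stands at 2.4 kcal/mol above the minimum at the reactant end of the path; C8-S6 is 2.00 Å long (bond order 0.74), C4-O5 is 1.46 Å long (0.90).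

How high is the pass over which C8-S6 and C4-O5 have to go? The calculation gives a barrier of 18.1 kcal/mol in electronic energy above the minimum at the reactant end of the path at B3LYP-D3(BJ)/def2-SVP in the gas phase. Beside it stands a barrier of 23.2 kcal/mol in electronic energy above the minimum at the reactant end of the path at ωB97M-V/def2-TZVP//B3LYP-D3(BJ)/def2-SVP in the gas phase.

Where on the path does the transition state lie? 43% of the stretch of the path in which the bonds change lies before the transition state. And how far have C8-S6 and C4-O5 come there, judged by their bond orders? Early or late is judged here by the bond orders: on average the two breaking bonds have come 57% of their way at the transition state (early under 40%, late over 60%), which makes it central; the place on the way, in per cent of the stretch, is a second measure. Along the path the bonds change in one stage.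

What is left of C8-S6 and C4-O5 at the far edge of the stretch? 99% into the stretch of the path in which the bonds change, the electronic energy at B3LYP-D3(BJ)/def2-SVP in the gas phase stands at 10.7 kcal/mol above the minimum at the reactant end of the path; C8-S6 is 2.80 Å long (bond order 0.10), C4-O5 is 2.66 Å long (0.04). The point at 99% of that stretch is not the path's end: its energy stands 4.1 kcal/mol above the minimum at the product end of the path. The balance of the step is a reaction energy of 6.6 kcal/mol in electronic energy between the minima at the two ends of the path at B3LYP-D3(BJ)/def2-SVP in the gas phase.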